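The two partners are `O=[CH:9][CH2:7]O` and `N[C:6](O)=[O:2]`, and the product is `N[C:6](O)([O:2][CH:9]=O)[CH2:7]O`. In the first partner the formyl carbon C9 carries a doubly bonded oxygen and a hydrogen and is joined to C7, a methylene carbon that bears a hydroxyl group. In the second partner C6 carries an amino group, a hydroxyl group and the doubly bonded oxygen O2. The product keeps the hydroxymethyl group intact but attaches it to C6, and the formyl group now hangs on O2. Reading the two sides against each other gives the list of changes. C7-C6 forms and C9-O2 forms, two new bonds. C7-C9 breaks. C6-O2 drops to a single bond. The four reacting atoms C7, C9, O2 and C6 make up a ring of four atoms at the transition state.

From the structures alone, the forecaster reasoned that the lone pair of O2 would be drawn to the formyl carbon, so that this contact should develop at the outset. It reasoned that this shift would make C6 ready to accept C7. The forecaster judged that the saturated carbon C7 could act as a nucleophile only once its bond to C9 was stretched. It therefore expected the scission of C7-C9 to run slightly ahead of the closure of C7-C6, and it expected the transition state to sit midway. The forecaster pictured the oxygen-carbon bonding as coming before the carbon shuffle, so that the path would read as two stages through a single saddle. Cleavage of a carbon-carbon bond in a neutral closed-shell molecule should be costly in the forecaster's view, and its guessed barrier was placed above that of ordinary additions.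

Following the path needs two conventions. For the energies, the level is B3LYP-D3(BJ)/def2-SVP in the gas phase and the energies are given in electronic energy, unless something else is named; a barrier is counted from the complex of the two partners. For the bonds, bond orders are Wiberg bond orders in the IAO basis.

The place to look at the ring of four atoms is the transition state, and the transition state comes at 60% of the stretch of the path in which the bonds change. The lengths and bond orders of the three bonds stand there as follows in the optimised path: 60% into the stretch of the path in which the bonds change, the electronic energy at B3LYP-D3(BJ)/def2-SVP in the gas phase stands at 77.6 kcal/mol above the complex of the two partners; C7-C6 is 2.24 Å long (bond order 0.29), C9-O2 is 1.48 Å long (0.77), C7-C9 is 2.19 Å long (0.33). For the step as a whole the calculation gives a barrier of 77.6 kcal/mol in electronic energy above the complex of the two partners at B3LYP-D3(BJ)/def2-SVP in the gas phase. A single-point refinement on the same geometry yields a barrier of 79.0 kcal/mol in electronic energy above the complex of the two partners at ωB97M-V/def2-TZVP//B3LYP-D3(BJ)/def2-SVP in the gas phase. On the height of the climb, the blind forecast of 55.0 kcal/mol for the barrier in electronic energy above the complex of the two partners at B3LYP-D3(BJ)/def2-SVP in the gas phase lies 22.6 kcal/mol under the calculated value. As to where the saddle point lies, the blind forecast that the transition state would be central holds: judged by how far the bond changes have come, the transition state is central.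

What remains to inspect is the product end, with the hydroxymethyl carbon and its two carbon neighbours: 98% into the stretch of the path in which the bonds change, the electronic energy at B3LYP-D3(BJ)/def2-SVP in the gas phase stands at 41.4 kcal/mol above the complex of the two partners; C7-C6 is 1.70 Å long (bond order 0.86), C9-O2 is 1.35 Å long (1.05), C7-C9 is 2.51 Å long (0.01).

The sequence of the two new bonds is a matter of the computed bond orders: along the path C7-C6 lags behind C9-O2. For the breaking bond and the new carbon-carbon bond, the blind forecast that C7-C9 would change before C7-C6 along the path has the numbers leaning in its favour: they put C7-C9 ahead, though not by enough on every measure for a firm call. The forecast that the path would run in two stages does not hold: along the path the bonds change in one stage.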